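Bonds to make and break, labels on the reacting atoms: `COC(=O)CC[c:8]1[n:3][n:6][n:7](C)[n:1]1>>COC(=O)CC[C:8]#[N+:1][N-:7]C.[N:3]#[N:6]`. The step drawn here, read from left to right, is a loss of dinitrogen from a 2-substituted tetrazole to a nitrile imine. Two bonds break, C8-N3 and N7-N6, and both belong to the ring of the reactant, `COC(=O)CC[c:8]1[n:3][n:6][n:7](C)[n:1]1`. That ring has five members: one carbon, C8, and four nitrogens, N1, N3, N6 and N7. N7 carries a methyl group. C8 carries a chain of two methylene groups that ends in a methyl ester group. No pair of atoms on the product side is newly joined, as every bonded pair there is already bonded in the ring. What is new is how two of those pairs are drawn: C8-N1 stands as a triple bond in `C[N-:7][N+:1]#[C:8]CCC(=O)OC`, and N6-N3 stands as the triple bond of dinitrogen, `N#N`. In the open-chain product, C8 has two neighbours, N1 and the adjacent methylene carbon. N1 carries a formal positive charge. N7 carries a formal negative charge along with its methyl group. These two charges cancel, leaving the molecule neutral overall, and dinitrogen carries no charge.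

Only the level of the energy changes: the geometries are those of B3LYP-D3(BJ)/def2-SVP; by reaction energy is meant the difference between the separate, relaxed molecules of the two sides; the comparison is of electronic energies in the gas phase. From B3LYP-D3(BJ)/def2-SVP to B3LYP-D3(BJ)/def2-TZVP this step's reaction energy goes from 28.2 kcal/mol to 21.3 kcal/mol, a shift of -6.9 kcal/mol. Within the class, over 274 counted steps, the same change of level shifts the reaction energy by -7.1 kcal/mol in the median, by -7.6 kcal/mol to -6.4 kcal/mol in eight of ten; this step, one of those counted, lies inside that span. Given a further step of the class, the class's rule gives its reaction energy at B3LYP-D3(BJ)/def2-TZVP as the one at B3LYP-D3(BJ)/def2-SVP less 7.1 kcal/mol, usually to within 0.7 kcal/mol, that span's farthest reach from its median; what the margin covers is the shift's spread among the counted steps, not the error of either level. This step by the rule: 28.2 kcal/mol less 7.1 kcal/mol comes to 21.1 kcal/mol; the calculation at B3LYP-D3(BJ)/def2-TZVP has 21.3 kcal/mol, a gap of 0.2 kcal/mol, inside the margin.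

How often such an estimate holds was counted on some computed cases of the class; for further cases it may hold less often.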